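`N[C:8]1=[N:4]C[C:2](=O)[NH:7]1`

Bonds to make and break, by label: C2-N4 and N7-C2, in `N[C:8]1=[N:4]C[C:2](=O)[NH:7]1>>[H]/[N:7]=[C:8](\N)[N:4]1C[C:2]1=O`. Sorted by what happens to the bonds, this step stands with steps that start from one molecule, from two public data sets, recomputed alike, in which likewise a carbon-nitrogen bond forms, a carbon-nitrogen bond breaks, a carbon-nitrogen single bond becomes a double bond and a carbon-nitrogen double bond becomes a single bond. In the steps of one class the same bonds change and the same ones share an atom; the members have at most 9 non-hydrogen atoms. The reactant is a single neutral molecule, built on a five-membered ring of C8, N4, a methylene carbon, C2 and N7. C8 carries three nitrogens: an amino group outside the ring, N4 through a double bond, and N7 through a single bond. C2 is a carbonyl carbon bonded to the methylene carbon and to N7, so N7 is the nitrogen of a ring amide, and it carries one hydrogen. N4 carries no hydrogen; its two neighbours are C8 and the methylene carbon. That methylene carbon is the one atom between N4 and C2. In this step C2-N4 forms, N7-C2 breaks, N7-C8 rises to a double bond and C8-N4 drops to a single bond. At the saddle point the reacting atoms C2, N4, C8 and N7 form a ring of four atoms. New in the product: a three-membered ring of N4, the methylene carbon and the carbonyl carbon C2, and on N4, outside that ring, C8 with its amino group and N7 as an imine nitrogen bearing its hydrogen. On geometries from B3LYP-D3(BJ)/def2-SVP throughout: electronic energies in the gas phase, with barriers from the minimum at the reactant end of the path. -0.1 kcal/mol: by so much this step's barrier moves from B3LYP/def2-SVP, 70.1 kcal/mol, to B3LYP-D3(BJ)/def2-SVP, 70.0 kcal/mol. Eight of ten of the 83 steps of its class computed alike show a move between -0.8 kcal/mol and +0.7 kcal/mol, with a median of 0.0 kcal/mol: this step lies inside that span. In the median the class hardly moves, by 0.0 kcal/mol: what matters is the allowance; take the barrier at B3LYP/def2-SVP of a next step computed alike and add the median of its class; the barrier at B3LYP-D3(BJ)/def2-SVP should lie within 0.8 kcal/mol of that: in the class itself that held for eight of ten or more of the steps. Taken as it is, this step's barrier at B3LYP/def2-SVP misses the one at B3LYP-D3(BJ)/def2-SVP by 0.1 kcal/mol; with the median added the sum reads 70.1 kcal/mol and misses by 0.1 kcal/mol: within the allowance. The 83 steps counted include this step.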